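`C[C:6]1(C)[CH:3]=[CH:1][CH:2]=[C:8](C2CC2)[S:9]1`

Student: Which bonds have to be made and broken when this ring opens, and what barrier does the step have?

Tutor: Take the bond S9-C6 and its neighbours round the ring in the reaction as drawn: `C[C:6]1(C)[CH:3]=[CH:1][CH:2]=[C:8](C2CC2)[S:9]1>>C[C:6](C)=[CH:3]/[CH:1]=[CH:2]\[C:8](C1CC1)=[S:9]`.

As drawn, from left to right, this step is a six-electron ring opening of a 2H-thiopyran, in which the bond from sulfur to the saturated ring carbon breaks, to an open-chain thiocarbonyl compound with a cis middle double bond.

The reactant is a six-membered ring of S9, C6, C3, C1, C2 and C8. C6 bears two methyl groups, and C8 bears a cyclopropyl group. Double bonds are drawn at C3-C1 and C2-C8, and S9 is joined by single bonds to C6 and C8. S9-C6 breaks, and no bond forms between atoms that were apart. The other changes lie along the chain of atoms that remains. S9-C8 rises to a double bond, C6-C3 rises to a double bond, and C1-C2 rises to a double bond. C3-C1 drops to a single bond, and C2-C8 drops to a single bond. What is new in the open chain are its two ends: S9, bound to C8 alone, and C6, which now bears only its two methyl groups and C3.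

B3LYP-D3(BJ)/def2-SVP, gas phase, for energies, geometries and harmonic frequencies alike; in this class one molecule passes through the saddle point, and both barriers count from the reactant at its lowest located minimum. A barrier with zero-point energy is the electronic barrier plus the change in the energy that vibrations retain at absolute zero. With zero-point energy the barrier of this step reads 21.0 kcal/mol, in electronic energy 22.3 kcal/mol: they differ by the correction, -1.3 kcal/mol. Four in five of 53 counted steps of the class show a correction from -1.5 kcal/mol to -1.2 kcal/mol, median -1.4 kcal/mol; this step's correction lies inside that range. Taking 1.4 kcal/mol off the electronic barrier of each of these steps gave the one with zero-point energy to within 0.2 kcal/mol in at least four cases in five: the margin to keep. Checked on this step itself: 20.9 kcal/mol from the rule, 21.0 kcal/mol from the calculation, a distance of 0.1 kcal/mol, inside the margin. This step's electronic barrier is better taken from ωB97M-V/def2-TZVP, which on the same geometries gives 30.5 kcal/mol.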